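In `CC(=O)[N:1]=[S@@:8](c1ccccc1)[CH2:9][C:7]([N+](=O)[O-])=[CH2:3]>>CC(=O)[N:1]([CH2:3][C:7]([N+](=O)[O-])=[CH2:9])[S:8]c1ccccc1`, N1 bears an acetyl group and is doubly bonded to S8. S8 also carries a phenyl group and the methylene carbon C9. C9 is attached to C7, which carries a nitro group and is doubly bonded to the terminal methylene carbon C3.

As drawn, from left to right, this step is a [2,3] rearrangement of an allyl sulfilimine to an N-allyl sulfenamide.

Reading the product against the reactant, C3-N1 forms and C9-S8 breaks, while C7-C9 rises to a double bond and C3-C7 drops to a single bond.

From the structures alone, the forecaster pictured the nitrogen attacking C3 during the loosening of C9-S8 with both changes in good synchrony. It reasoned that the nitro group on C7 should make C3 more electrophilic and so ease the approach of the nitrogen. The forecaster thought that the phenyl and acetyl groups should delocalize the charge developing on the sulfur-nitrogen unit. For the overall change, the forecaster argued that a weak polarized sulfur-nitrogen multiple bond and a carbon-sulfur bond should give way to a normal sulfur-nitrogen single bond and a stronger carbon-nitrogen bond. It expected amide-type delocalization from the acetyl group to stabilize the nitrogen of the product. The forecaster concluded that the step should release energy.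

How high, then, is the climb? What follows is electronic energy at ωB97M-V/def2-TZVP on geometries from B3LYP-D3(BJ)/def2-SVP in the gas phase, with each barrier counted from the reactant at its lowest located minimum, wherever nothing else is named. The step faces a barrier of 17.8 kcal/mol above the reactant at its lowest located minimum, in electronic energy at ωB97M-V/def2-TZVP//B3LYP-D3(BJ)/def2-SVP in the gas phase. The blind forecast of 16.0 kcal/mol for the barrier in electronic energy above the reactant at its lowest located minimum at ωB97M-V/def2-TZVP//B3LYP-D3(BJ)/def2-SVP in the gas phase proved 1.8 kcal/mol too low, which counts as a hit.

The count may also start from a second point, which gives a barrier of 17.8 kcal/mol above the minimum at the reactant end of the path, in electronic energy at ωB97M-V/def2-TZVP//B3LYP-D3(BJ)/def2-SVP in the gas phase.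

The level of theory is the next thing to vary. Here, keeping the structures of the saddle point and of the minima on both sides as B3LYP-D3(BJ)/def2-SVP gave them, the barrier in electronic energy above the reactant at its lowest located minimum in the gas phase is 10.6 kcal/mol at B3LYP-D3(BJ)/def2-SVP, 15.1 kcal/mol at ωB97X-D/6-311+G(d,p), 14.1 kcal/mol at ωB97X-D/def2-SVP, 17.5 kcal/mol at ωB97X-D/def2-TZVP and 17.8 kcal/mol at ωB97M-V/def2-TZVP. Shift by shift, with B3LYP-D3(BJ)/def2-SVP as the reference, ωB97X-D/def2-SVP//B3LYP-D3(BJ)/def2-SVP gives a barrier, counted from the reactant at its lowest located minimum, that is 3.5 kcal/mol higher, in electronic energy in the gas phase. In a second comparison, with B3LYP-D3(BJ)/def2-SVP as the reference, ωB97X-D/6-311+G(d,p)//B3LYP-D3(BJ)/def2-SVP gives a barrier, counted from the reactant at its lowest located minimum, that is 4.5 kcal/mol higher, in electronic energy in the gas phase. A third comparison completes the set: with B3LYP-D3(BJ)/def2-SVP as the reference, ωB97X-D/def2-TZVP//B3LYP-D3(BJ)/def2-SVP gives a barrier, counted from the reactant at its lowest located minimum, that is 6.9 kcal/mol higher, in electronic energy in the gas phase.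

Continuum media come last. For the first of them, going from the gas phase to a conductor-like polarizable continuum model of acetonitrile at B3LYP-D3(BJ)/def2-SVP, in electronic energy, lowers the barrier, counted from the reactant at its lowest located minimum, by 1.6 kcal/mol. Next, going from the gas phase to the SMD (solvation model based on density) continuum model of acetonitrile at B3LYP-D3(BJ)/def2-SVP, in electronic energy, lowers the barrier, counted from the reactant at its lowest located minimum, by 2.3 kcal/mol. The third case reads differently: going from the gas phase to a conductor-like polarizable continuum model of toluene at B3LYP-D3(BJ)/def2-SVP, in electronic energy, moves the barrier, counted from the reactant at its lowest located minimum, by 0.8 kcal/mol: the two values count as about the same. In the fourth, going from the gas phase to the SMD (solvation model based on density) continuum model of toluene at B3LYP-D3(BJ)/def2-SVP, in electronic energy, lowers the barrier, counted from the reactant at its lowest located minimum, by 1.6 kcal/mol.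

The step leads on to its product. The path closes with a reaction energy of -26.0 kcal/mol between the minima at the two ends of the path, in electronic energy at B3LYP-D3(BJ)/def2-SVP in the gas phase. The same path carries a reaction energy of -19.5 kcal/mol between the minima at the two ends of the path, in electronic energy at ωB97M-V/def2-TZVP//B3LYP-D3(BJ)/def2-SVP in the gas phase. The step also shows a reaction energy of -22.3 kcal/mol between the reactant and the product, each at its lowest located minimum, in electronic energy at ωB97M-V/def2-TZVP//B3LYP-D3(BJ)/def2-SVP in the gas phase. On the overall energy change, the blind forecast of -22.0 kcal/mol for the reaction energy in electronic energy between the reactant and the product, each at its lowest located minimum at ωB97M-V/def2-TZVP//B3LYP-D3(BJ)/def2-SVP in the gas phase proved 0.3 kcal/mol too high, which counts as a hit.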